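Seeing `[CH2:7]=[NH+:3][CH2-:6].C[C:9](C)=[CH:8]C1CC1>>C[C:9]1(C)[CH2:7][NH:3][CH2:6][C@@H:8]1C1CC1`, one would expect a very reactive molecule on the left, with no substituent on its carbons. The step drawn here, read from left to right, is a 1,3-dipolar cycloaddition of an azomethine ylide to an alkene. Partner A is `[CH2:7]=[NH+:3][CH2-:6]`, which bears N3, C6 and C7, and partner B is `C[C:9](C)=[CH:8]C1CC1`, which bears C8 and C9. In partner A, N3 stands between the two methylene ends C6 and C7, with the formal positive charge on N3 and the formal negative charge on C6. Partner B is a trisubstituted alkene. C8 bears a hydrogen and a cyclopropyl group, and C9 bears two methyl groups. The drawing joins C6 to C8 and C7 to C9, so the bonds C6-C8 and C7-C9 form and a ring of five atoms closes around N3.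

The forecaster reasoned that the alkyl groups on partner B would make it a poorer electrophile, and that the pairing should be somewhat mismatched. It expected the two methyl groups on C9 to hinder the approach to that carbon. Both effects should raise the barrier relative to a plainer alkene, but the reactivity of partner A should keep the step accessible.

For the two forming bonds the forecaster expected different lengths. C6 would meet a carbon with a single substituent, so C6-C8 should be the more advanced bond. C7-C9 would have to form at a carbon flanked by two methyl groups, so it should lag and stay the longer of the two. The forecaster reasoned that the substituted carbon C9 could carry developing charge, and that this should lengthen C7-C9 further. The forecaster expected a strongly exergonic step, with two sigma bonds gained for two pi bonds. The transition state should then lie early, with both forming bonds long and the ring still open.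

The calculation can now speak to these points, beginning with the course of the path. The path runs in one stage, and along the path C6-C8 and C7-C9 change together.

The energies are the next matter. What follows is free energy (low modes after Grimme, 1 M) at ωB97M-V/def2-TZVP on geometries from B3LYP-D3(BJ)/def2-SVP in the gas phase, with each barrier counted from the complex of the two partners, wherever nothing else is named. Straight from the geometry calculation comes a barrier of 2.2 kcal/mol at B3LYP-D3(BJ)/def2-SVP in the gas phase, in electronic energy, above the separated molecules. The climb in question comes out as a barrier of 14.1 kcal/mol at ωB97M-V/def2-TZVP//B3LYP-D3(BJ)/def2-SVP in the gas phase, in free energy (low modes after Grimme, 1 M), above the complex of the two partners. The blind forecast of 14.0 kcal/mol for the barrier in free energy (low modes after Grimme, 1 M) above the complex of the two partners at ωB97M-V/def2-TZVP//B3LYP-D3(BJ)/def2-SVP in the gas phase came out 0.1 kcal/mol too low, which counts as a hit.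

The electronic cost of the saddle-point shapes can be read partner by partner. The first entry is 6.6 kcal/mol of electronic energy to distort partner A into its transition-state shape at B3LYP-D3(BJ)/def2-SVP in the gas phase. Its counterpart is 7.6 kcal/mol of electronic energy to distort partner B into its transition-state shape at B3LYP-D3(BJ)/def2-SVP in the gas phase. Against these costs stands an electronic interaction energy of -11.9 kcal/mol between the two distorted partners at the transition state at B3LYP-D3(BJ)/def2-SVP in the gas phase. The whole step comes to a reaction energy of -56.1 kcal/mol at ωB97M-V/def2-TZVP//B3LYP-D3(BJ)/def2-SVP in the gas phase, in free energy (low modes after Grimme, 1 M), between the minima at the two ends of the path.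

The geometry of the saddle point comes next, starting at the dimethyl carbon. The optimised structure has C7-C9 measuring 2.48 Å at the transition state. The forecast of 2.55 Å for C7-C9 came out 0.07 Å too long, which counts as a hit. At the carbon bearing the cyclopropyl group, the structure shows C6-C8 measuring 2.47 Å. The forecast of 2.20 Å for C6-C8 came out 0.27 Å too short. In the finished ring the calculation has C7-C9 measuring 1.55 Å at the product end of the path and C6-C8 measuring 1.55 Å.

The motion across the saddle point carries a single imaginary frequency of 324i cm-1. Of the stretching of the two forming bonds in the imaginary mode, C7-C9 makes up 52%, and of the stretching of the two forming bonds in the imaginary mode, C6-C8 makes up 48%.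

Electron distribution is the following topic. By bond order is meant the Wiberg bond order in the IAO basis, by charge the IAO charge, at B3LYP-D3(BJ)/def2-SVP. For the two ends of partner A, the calculation places C7 with a charge of -0.39 e at the reactant end of the path and C6 with a charge of -0.39 e. The saddle point then has C7 with a charge of -0.30 e at the transition state and C6 with a charge of -0.29 e. Between the partners, partner A has given up 0.11 e of charge at the transition state, and partner B has taken up 0.11 e of charge at the transition state.

How far the step has come at the saddle point is the last question. The new bonds show a C7-C9 bond order of 0.24 at the transition state and a C6-C8 bond order of 0.25. The bonds inside the partners show a C7-N3 bond order of 1.33, a C9-C8 bond order of 1.60 and an N3-C6 bond order of 1.34. C7-C9 has covered 25% of the way to its product bond order, and C6-C8 has covered 25% of the way to its product bond order. At the transition state, C6-C8 and C7-C9 are about equally far along, with a synchronicity of 1.00 at the transition state. On average the two forming bonds stand at 25% of their change in bond order at the transition state. The blind forecast that the transition state would be early holds: the saddle point is early.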